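How much energy does it cost to carry an allyl group off boron and onto a carbon two atoms away, in the step `F[B-:1](F)([CH2:7][CH:8]=[CH2:6])[N+:2](C1OCCO1)=[CH2:9]>>F[B:1](F)[N:2](C1OCCO1)[CH2:9][CH2:6][CH:8]=[CH2:7]`?

The step drawn here, read from left to right, is a transfer of the allyl group from boron to the imine carbon within the adduct of an allylborane with an imine, over a ring of six, giving an aminoborane.

Start with the left side. B1 holds two fluorine atoms, C7 of the allyl group and N2, and it bears a formal negative charge. N2 bears a formal positive charge, is doubly bonded to C9 and also carries a five-membered ring with two oxygen atoms. Within the allyl group, C7 is singly bonded to C8, and C8 is doubly bonded to C6. Comparing the two sides, C6-C9 forms and C7-B1 breaks. In the same step, C8-C7 rises to a double bond, while C6-C8 and N2-C9 each drop to a single bond. B1-N2 is drawn single on both sides, and both formal charges are gone on the right. What, then, happens to that bond? How far has each bond travelled at the saddle point, and where does that point lie between the two ends?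

Some definitions are needed here: by bond order is meant the Wiberg bond order in the IAO basis, by charge the IAO charge, at B3LYP-D3(BJ)/def2-SVP. The reacting atoms form a ring of six atoms with a boat shape, and the saddle point has a single imaginary frequency of 435i cm-1. The optimised structure shows lengths of 2.11 Å for C6-C9 and 1.87 Å for C7-B1 at the transition state. For comparison, the reactant has C7-B1 measuring 1.63 Å at the reactant end of the path, and the product has C6-C9 measuring 1.54 Å at the product end of the path.

What do the bond orders add? The saddle point carries a bond order of 0.44 for C6-C9 at the transition state and a bond order of 0.55 for C7-B1. C6-C9 has made 44% of its change in bond order, and C7-B1 has made 37% of its change in bond order. The two forming and breaking bonds have made 40% of their change in bond order on average, and the transition state is central. The allyl carbons show a bond order of 1.35 for C8-C7 at the transition state and a bond order of 1.45 for C6-C8. Around nitrogen, the same structure has a bond order of 1.37 for N2-C9 and a bond order of 0.87 for B1-N2. Is this one continuous event? The calculation assigns a synchronicity of 0.90 at the transition state, and along the path the bonds change in one stage.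

Does C9 take up electrons as C6 approaches? The reactant has C9 with a charge of -0.04 e at the reactant end of the path, and the saddle point has C9 with a charge of -0.09 e at the transition state.

Now for the cost. Unless something else is named, an energy here is a free energy (harmonic, 1 M) at ωB97M-V/def2-TZVP on geometries from B3LYP-D3(BJ)/def2-SVP in the gas phase and a barrier is counted from the minimum at the reactant end of the path. For this step, the calculation arrives at a 16.2 kcal/mol barrier at ωB97M-V/def2-TZVP//B3LYP-D3(BJ)/def2-SVP in the gas phase, in free energy (harmonic, 1 M), above the minimum at the reactant end of the path. How much of that depends on the method? Level after level on the same structures (the saddle point and the minima on both sides, from B3LYP-D3(BJ)/def2-SVP), the barrier in free energy (harmonic, 1 M) above the minimum at the reactant end of the path in the gas phase reads 12.0 kcal/mol at B3LYP-D3(BJ)/def2-SVP, 13.6 kcal/mol at M06-2X/6-31G(d), 10.2 kcal/mol at PBE0-D3(BJ)/def2-SVP, 14.5 kcal/mol at ωB97X-D/def2-SVP and 16.2 kcal/mol at ωB97M-V/def2-TZVP. What does a polar continuum do? Going from the gas phase to the SMD (solvation model based on density) continuum model of acetonitrile at B3LYP-D3(BJ)/def2-SVP, in electronic energy, raises the barrier, counted from the reactant at its lowest located minimum, by 2.6 kcal/mol. And where does the step end? The path finishes with a -25.6 kcal/mol reaction energy at ωB97M-V/def2-TZVP//B3LYP-D3(BJ)/def2-SVP in the gas phase, in free energy (harmonic, 1 M), between the minima at the two ends of the path.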